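Student: Which number is the barrier of this step, when I find several for one and the same saddle point?

Tutor: Start with the groups around the reacting atoms in `COC(OC)[C:2]#[CH:3].C1CO[BH:7]O1>>COC(OC)[C:2](=[CH2:3])[B:7]1OCCO1`. C2 and C3 are joined by a triple bond. C2 bears the carbon with two methoxy groups, and C3 bears one hydrogen. The boron partner is a five-membered ring of one boron, two oxygen and two carbon atoms. B7 is the boron of that ring, bonded to both ring oxygens and to H7.

The step drawn here, read from left to right, is a hydroboration of an alkyne by a free monomeric borane, boron and hydrogen adding to one side over four centres.

Reading the two sides against each other, C2-B7 forms, C3-H7 forms, and B7-H7 breaks. How high does the saddle point of this change stand? How does that height move with the kind of energy? And from where is it counted?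

We need a convention for the answer. The level is ωB97M-V/def2-TZVP//B3LYP-D3(BJ)/def2-SVP in the gas phase, the energies are given in electronic energy and a barrier is counted from the separated molecules, unless something else is named. For this step, the calculation gives a barrier of 32.4 kcal/mol at ωB97M-V/def2-TZVP//B3LYP-D3(BJ)/def2-SVP in the gas phase, in electronic energy, above the separated molecules.

Now walk through the kinds of energy. The next entry is a barrier of 32.7 kcal/mol at ωB97M-V/def2-TZVP//B3LYP-D3(BJ)/def2-SVP in the gas phase, in electronic energy with zero-point energy, above the separated molecules. One rung on stands a barrier of 32.1 kcal/mol at ωB97M-V/def2-TZVP//B3LYP-D3(BJ)/def2-SVP in the gas phase, in enthalpy, above the separated molecules.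

The free energy of activation is the difference in free energy between the transition state and the starting species, at a chosen temperature and standard state.

For our saddle point, that quantity comes out as a barrier of 45.5 kcal/mol at ωB97M-V/def2-TZVP//B3LYP-D3(BJ)/def2-SVP in the gas phase, in free energy (harmonic, 1 atm), above the separated molecules. A different treatment of the low modes leads to a barrier of 45.8 kcal/mol at ωB97M-V/def2-TZVP//B3LYP-D3(BJ)/def2-SVP in the gas phase, in free energy (low modes after Grimme, 1 atm), above the separated molecules. A change of standard state then leads to a barrier of 43.9 kcal/mol at ωB97M-V/def2-TZVP//B3LYP-D3(BJ)/def2-SVP in the gas phase, in free energy (low modes after Grimme, 1 M), above the separated molecules.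

From where is all this counted? The two partners can also form a complex, the minimum at the reactant end of the path, and that minimum is a starting point of its own. This zero brings a barrier of 38.1 kcal/mol at ωB97M-V/def2-TZVP//B3LYP-D3(BJ)/def2-SVP in the gas phase, in electronic energy, above the complex of the two partners. Counted from the complex of the two partners the barrier in electronic energy at B3LYP-D3(BJ)/def2-SVP in the gas phase is 8.5 kcal/mol higher than counted from the separated molecules. Keep basis-set superposition in mind: with a double-zeta basis, partners that sit close use each other's basis functions, so the complex and the saddle point both come out a few kcal/mol too low relative to the separated molecules. Beside these numbers stands a barrier of 39.2 kcal/mol at ωB97M-V/def2-TZVP//B3LYP-D3(BJ)/def2-SVP in the gas phase, in free energy (low modes after Grimme, 1 atm), above the complex of the two partners.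

Where does the step lead? The step has a reaction energy of -46.4 kcal/mol at ωB97M-V/def2-TZVP//B3LYP-D3(BJ)/def2-SVP in the gas phase, in electronic energy, between the minima at the two ends of the path. It also has a reaction energy of -47.7 kcal/mol at B3LYP-D3(BJ)/def2-SVP in the gas phase, in electronic energy, between the minima at the two ends of the path.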